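The first look goes to the structures: `c1([CH:5]=[O:4])c(-c2ccc(Cl)cc2Cl)nccc1.C1[CH:8]=[C:3](CCC1)[N:2]1CCC[C@H]1[C:9]([OH:6])=O>>c1ccc(c(-c2ccc(Cl)cc2Cl)n1)[C@@H:5]([OH:4])[C@H:8]1CCCC/[C:3]1=[N+:2]1\CCC[C@H]1[C:9](=O)[O-:6]`. As drawn, the step is an addition of a proline enamine to an aldehyde. The forecaster thought that the enamine carbon C8 should attack C5 and that the acid should deliver H6 to O4.

Which atoms take part, as drawn? The substrate is a pyridine ring bearing the aldehyde group and, on the neighbouring ring carbon, a dichlorophenyl group. The proline part of the enamine is a five-membered ring, and its nitrogen carries a six-membered carbon ring. Two bonds form, C5-C8 and O4-H6, and one breaks, H6-O6. In the reactants H6 sits on O6 of the carboxylic acid. In the product C5 bears a hydroxyl group, N2 carries a positive charge and O6 belongs to a carboxylate with a negative charge.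

How far should the carbon-carbon bond have come at the transition state? The forecaster reasoned that the pyridine ring should activate the aldehyde. It expected a moderately early saddle point for C5-C8, with a good enamine donor and strong help from the acid.

Where should the proton stand? The forecaster reasoned that separated charge would be costly, so that the proton should be well advanced at the saddle point. It argued that negative charge on O4 would make O4 much more basic than O6. H6 should then be roughly shared between the two oxygens and lean towards O4.

What should the barrier depend on? The forecaster assumed that the acid would bind the aldehyde oxygen or the pyridine nitrogen before reaction, and that this stabilisation would be partly given up. Lost enamine conjugation and growing charge separation should raise the energy. The proton transfer should offset much of this.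

Now to the calculation. Coordinates and energies were taken from a neural network potential, OrbMol v2. Barriers count from the two partners' complex, as gas-phase electronic energy, unless noted. The bond orders are of Wiberg's kind, from GFN2-xTB.

How long is the new carbon-carbon bond? The computation yields C5-C8 of length 1.57 Å at the path's end and C5-C8 measuring 1.98 Å at the saddle. The forecast of 1.90 Å for C5-C8 ended up 0.08 Å too short.

And the proton? On the side of the acid, the computed geometry has H6-O6 of length 0.98 Å at the path's reactant end and H6-O6 measuring 1.06 Å at the transition state. On the side of the aldehyde oxygen stand O4-H6 measuring 0.99 Å at the path's product end and O4-H6 measuring 1.40 Å at the saddle. The guess of 1.22 Å for O4-H6 proved 0.18 Å too short.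

What do the bonds look like in the same structure? The new carbon-carbon bond shows a C5-C8 bond order of 0.43. The two bonds of the proton appear as an H6-O6 bond order of 0.62 and an O4-H6 bond order of 0.21. The enamine unit carries a C3-C8 bond order of 1.33 and an N2-C3 bond order of 1.37. The aldehyde carbon-oxygen bond and the acid group give an O4-C5 bond order of 1.39 and an O6-C9 bond order of 1.26.

What remains is the energy. For the step as a whole there is a -0.5 kcal/mol reaction energy, between the minima at either end. The climb to the saddle point comes out as a 16.3 kcal/mol barrier. The blind guess of 12.0 kcal/mol for the barrier was 4.3 kcal/mol too low. The barrier rests on one starting conformer. The potential imitates ωB97M-V/def2-TZVPD. To match DFT on like steps, the energy of the saddle point was lowered by three tenths of a kcal/mol.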